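Look at the drawing before anything else, and note what sits on the reacting atoms: `[H]/N=[C:8](\C)[CH:5](C)[CH2:3][NH2:7]>>C[CH:5]=[CH2:3].[H]/N=[C:8](\C)[NH2:7]`. The steps of one class all share one pattern of changing bonds between the same elements; in this step a carbon-nitrogen bond forms, a carbon-carbon bond breaks, a carbon-nitrogen bond breaks and a carbon-carbon single bond becomes a double bond; the members are steps that start from one molecule, taken from two public data sets and computed anew. In the steps of one class the same bonds change and the same ones share an atom; the members have at most 10 non-hydrogen atoms.

What do you have on the left? One open-chain molecule, with an imine at one end and a primary amine at the other. C8 is the imine carbon: it carries a methyl group, a double bond to a nitrogen bearing one hydrogen, and a single bond to C5. C5 has a methyl group and one hydrogen of its own, and it is joined to C3. C3 is a methylene carbon, and it holds the amino nitrogen N7. Which bonds change? C8-N7 forms. C8-C5 breaks, and N7-C3 breaks. C5-C3 rises to a double bond. C8, C5, C3 and N7 form a ring of four atoms at the saddle point. And what is new on the right? Two molecules stand there. C8 now bears N7 as an amino group beside its methyl group and its imine nitrogen: this molecule is an amidine. The other molecule is propene, with its new C5-C3 double bond and the methyl group on C5.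

B3LYP-D3(BJ)/def2-SVP, gas phase, for energies, geometries and harmonic frequencies alike; in this class one molecule passes through the saddle point, and both barriers count from the minimum at the reactant end of the path. To the electronic barrier is added the change in zero-point energy, the energy that a molecule's vibrations keep even at absolute zero. For this step the calculation gives 71.7 kcal/mol in electronic energy and 69.2 kcal/mol with zero-point energy: its correction is -2.5 kcal/mol. 387 steps of the class are counted: their median correction is -2.6 kcal/mol, and four of five run from -3.4 kcal/mol to -1.6 kcal/mol; this step's correction lies inside that range. To estimate a further step of this class, take 2.6 kcal/mol off its electronic barrier and expect to be within 1.0 kcal/mol, as for at least four in five counted steps. 71.7 kcal/mol less 2.6 kcal/mol leaves 69.1 kcal/mol; computed: 69.2 kcal/mol; the gap, 0.1 kcal/mol, lies inside the margin.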